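Two new carbon-carbon bonds have to be made, and the drawn structures leave open which ones. The diene `Cl/[CH:7]=[CH:6]\[CH:3]=[CH2:5]` ends in C5, a methylene carbon, and in C7, which bears the chlorine. The ring alkene of `O=C1OC[CH:4]=[CH:8]1` offers C4, next to the ring methylene group, and C8, next to the carbonyl carbon. In the ortho pairing C5-C4 forms and C7-C8 forms. In the meta pairing C5-C8 forms and C7-C4 forms. In both pairings C5-C3 drops to a single bond, C6-C7 drops to a single bond, and C3-C6 rises to a double bond. The bond of the ring alkene between C4 and C8 ends up single as well. Each pairing comes in an endo and an exo form, and in every one the reacting atoms form a ring of six at the transition state. That makes four paths from the same two molecules. One of them, exo ortho, reads in full `Cl/[CH:7]=[CH:6]\[CH:3]=[CH2:5].O=C1OC[CH:4]=[CH:8]1>>O=C1OC[C@H:4]2[CH2:5][CH:3]=[CH:6][C@@H:7](Cl)[C@@H:8]12`.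

What has to be known? How close are the carbon ends at each saddle point, how far have the new bonds come, how high is each barrier, and what goes along with the barrier?

Distances come before anything else. On the exo ortho path, C7-C8 at the transition state of the exo ortho path, 2.33 Å, is longer than C5-C4, 2.18 Å. On the endo meta path, C5-C8 at the transition state of the endo meta path, 2.33 Å, is longer than C7-C4, 2.18 Å. On the exo meta path, C5-C8 at the transition state of the exo meta path, 2.26 Å, and C7-C4, 2.27 Å, are about the same. On the endo ortho path, C5-C4 at the transition state of the endo ortho path, 2.16 Å, is shorter than C7-C8, 2.33 Å.

A distance is not yet a measure of bonding, and a measure needs a definition: by bond order is meant the Wiberg bond order in the IAO basis, at B3LYP-D3(BJ)/def2-SVP. By that measure, the two forming bonds have made 36% of their change in bond order on average at the transition state of the exo ortho path, and the two forming bonds have made 35% of their change in bond order on average at the transition state of the endo meta path. For the remaining two, the two forming bonds have made 35% of their change in bond order on average at the transition state of the exo meta path, and the two forming bonds have made 36% of their change in bond order on average at the transition state of the endo ortho path. As to where on the way the saddle points lie, the transition state is early in all four paths. How evenly do the two new bonds share the work? For one path there is a direct statement: C7-C4 and C5-C8 are about equally far along at the transition state of the exo meta path. Across the four, the calculation ranks them in rising order of the synchronicity at the transition state: the endo ortho path, 0.85, and the exo ortho path, 0.87, and the endo meta path, 0.88, about the same; the exo meta path, 0.97.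

Now the heights, and a height needs a convention: what follows is electronic energy at ωB97M-V/def2-TZVP on geometries from B3LYP-D3(BJ)/def2-SVP in the gas phase wherever nothing else is named, with each barrier counted from the separated molecules. The four paths stand in rising order of the barrier in electronic energy above the separated molecules at ωB97M-V/def2-TZVP//B3LYP-D3(BJ)/def2-SVP in the gas phase: the endo meta path, 24.9 kcal/mol, and the endo ortho path, 25.1 kcal/mol, about the same; the exo ortho path, 27.4 kcal/mol, and the exo meta path, 27.5 kcal/mol, about the same. Within the meta pairing, the barrier in electronic energy above the separated molecules at ωB97M-V/def2-TZVP//B3LYP-D3(BJ)/def2-SVP in the gas phase of the endo meta path lies 2.6 kcal/mol below that of the exo meta path. For the two endo paths, the barrier in electronic energy above the separated molecules at ωB97M-V/def2-TZVP//B3LYP-D3(BJ)/def2-SVP in the gas phase of the endo meta path and that of the endo ortho path lie 0.2 kcal/mol apart, which counts as about the same. On the verdict, the endo meta path and the endo ortho path lie too close to name a winner.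

The products remain to be asked about, and the computed values stand in rising order of the reaction energy in electronic energy between the separate, relaxed molecules of the two sides at ωB97M-V/def2-TZVP//B3LYP-D3(BJ)/def2-SVP in the gas phase: the endo meta path, -44.2 kcal/mol, and the endo ortho path, -43.7 kcal/mol, about the same; the exo meta path, -41.6 kcal/mol, and the exo ortho path, -40.7 kcal/mol, about the same. Does the reaction energy go along with the barrier here? Among the four paths, in every pair that differs in both, the lower barrier in electronic energy above the separated molecules at ωB97M-V/def2-TZVP//B3LYP-D3(BJ)/def2-SVP in the gas phase goes with the lower reaction energy between the separate, relaxed molecules of the two sides.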